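The ring in which the bonds change at the saddle point of `CS(=O)(=O)[C:6]([CH:4]=[CH2:7])=[CH2:9].O=[N+]([O-])[C:2]#[C:3]C(F)(F)F>>CS(=O)(=O)[C:6]1=[CH:4][CH2:7][C:2]([N+](=O)[O-])=[C:3](C(F)(F)F)[CH2:9]1` has six atoms: C7, C4, C6, C9, C3 and C2. As drawn, from left to right, this step is a Diels-Alder reaction with an alkyne as the dienophile. On the left, C6 carries the methylsulfonyl group and is doubly bonded to C9 and singly to C4, and C4 is doubly bonded to C7, so the two methylene ends of this chain are C7 and C9. In the second molecule, C2 bears the nitro group, C3 bears the trifluoromethyl group, and a triple bond joins them. Two bonds form, C7-C2 and C9-C3. C7-C4 drops to a single bond, and so does C6-C9. C4-C6 rises to a double bond. C2-C3 drops to a double bond. The drawn product holds these atoms in a ring of six carbons, with C7 and C9 as its two methylene positions and the methylsulfonyl, nitro and trifluoromethyl groups on C6, C2 and C3.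

The saddle point and the minima on both sides were optimised at B3LYP-D3(BJ)/def2-SVP in the gas phase; each other level enters as a single point on those geometries. Two questions stand open. How high does the saddle point lie above the separated molecules at the geometry's own level? And how far does that number differ at each of the three other levels? Unless the sentence names something else, read every energy as electronic energy at B3LYP-D3(BJ)/def2-SVP in the gas phase and every barrier as measured from the separated molecules.

Start with the level that has the functional and basis set of the geometry's own level and leaves out the dispersion term. At B3LYP-D3(BJ)/def2-SVP, in electronic energy, the D3(BJ) dispersion term lowers the barrier, counted from the separated molecules, by 9.6 kcal/mol. Next comes a level with another functional on the same basis set. What does this change do to the barrier? With B3LYP-D3(BJ)/def2-SVP as the reference, PBE0-D3(BJ)/def2-SVP//B3LYP-D3(BJ)/def2-SVP moves the barrier, counted from the separated molecules, by no more than 0.2 kcal/mol, in electronic energy in the gas phase: the two values count as about the same. At the last level, functional and basis set both differ from those of the geometry's own level. How far does the barrier differ here? With B3LYP-D3(BJ)/def2-SVP as the reference, ωB97X-D/def2-TZVP//B3LYP-D3(BJ)/def2-SVP gives a barrier, counted from the separated molecules, that is 7.3 kcal/mol higher, in electronic energy in the gas phase.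

Now the barriers themselves, from the geometry's own level onward through the same three levels. On the geometries optimised at B3LYP-D3(BJ)/def2-SVP, the saddle point's and those of the minima on both sides, the barrier in electronic energy above the separated molecules in the gas phase comes to 2.3 kcal/mol at B3LYP-D3(BJ)/def2-SVP, 11.9 kcal/mol at B3LYP/def2-SVP, 2.1 kcal/mol at PBE0-D3(BJ)/def2-SVP and 9.6 kcal/mol at ωB97X-D/def2-TZVP.

One question concerns the whole step: where does the product with its two new bonds lie relative to the two separate reactants? For the geometry's own level, the calculation arrives at a -88.0 kcal/mol reaction energy in electronic energy between the separate, relaxed molecules of the two sides at B3LYP-D3(BJ)/def2-SVP in the gas phase. Next in the same order of levels comes a -79.9 kcal/mol reaction energy in electronic energy between the separate, relaxed molecules of the two sides at B3LYP/def2-SVP//B3LYP-D3(BJ)/def2-SVP in the gas phase. The third value is a -98.3 kcal/mol reaction energy in electronic energy between the separate, relaxed molecules of the two sides at PBE0-D3(BJ)/def2-SVP//B3LYP-D3(BJ)/def2-SVP in the gas phase. The series closes with a -86.2 kcal/mol reaction energy in electronic energy between the separate, relaxed molecules of the two sides at ωB97X-D/def2-TZVP//B3LYP-D3(BJ)/def2-SVP in the gas phase.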